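At the reactant end of the path lies the propargyl sulfinate `CC[S@@:6](=O)[O:4][CH2:1][C:9]#[C:8]CC(C)C`. S6 carries an ethyl group and a doubly bonded oxygen, and a single bond joins it to O4. O4 is joined to the methylene carbon C1, C1 to C9, and C9 by a triple bond to C8, which bears the isobutyl group. S6 and C8 share no bond here, and they are separated by O4, C1 and C9 along the chain.

The step as drawn runs `CC[S@@:6](=O)[O:4][CH2:1][C:9]#[C:8]CC(C)C>>CC[S:6](=O)(=[O:4])[C:8](CC(C)C)=[C:9]=[CH2:1]`. The step drawn here, read from left to right, is a [2,3] rearrangement of a propargyl sulfinate to an allenyl sulfone. On the right, S6 holds both oxygens, the ethyl group and C8. C1 has become the terminal methylene carbon of a chain C1, C9, C8 with two double bonds, and C8 still holds the isobutyl group. Reading the two sides against each other, C8-S6 forms and C1-O4 breaks. C9-C1 rises to a double bond, O4-S6 rises to a double bond, and C8-C9 drops to a double bond.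

Two conventions hold from here on. Unless the sentence names something else, read every energy as electronic energy at B3LYP-D3(BJ)/def2-SVP in the gas phase and every barrier as measured from the minimum at the reactant end of the path. Further, the charges are IAO charges and the bond orders are of Wiberg's kind, in the IAO basis.

What do C8-S6 and C1-O4 measure on the climb? 25% of the way along the stretch of the path in which the bonds change, the electronic energy at B3LYP-D3(BJ)/def2-SVP in the gas phase lies 29.4 kcal/mol above the minimum at the reactant end of the path; C8-S6 measures 2.36 Å (bond order 0.20), C1-O4 measures 1.64 Å (0.74).

Where does the transition state lie? The transition state is reached at 39% of the stretch of the path in which the bonds change. At that point, with C8-S6 and C1-O4 in view, 39% of the way along the stretch of the path in which the bonds change, the electronic energy at B3LYP-D3(BJ)/def2-SVP in the gas phase lies 33.8 kcal/mol above the minimum at the reactant end of the path; C8-S6 measures 2.28 Å (bond order 0.33), C1-O4 measures 1.88 Å (0.48). At the transition state the reacting atoms C1, O4, S6, C8 and C9 form a ring of five atoms.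

How high is the barrier that the path has to cross? In the calculation the climb comes out as a 33.8 kcal/mol barrier at B3LYP-D3(BJ)/def2-SVP in the gas phase, in electronic energy, above the minimum at the reactant end of the path. Beside it stands a 32.4 kcal/mol barrier at ωB97M-V/def2-TZVP//B3LYP-D3(BJ)/def2-SVP in the gas phase, in electronic energy, above the minimum at the reactant end of the path.

How far have the forming and breaking bonds changed by the transition state? The two forming and breaking bonds have made 47% of their change in bond order at the transition state, on average: by that measure (under 40% early, over 60% late) it is central; where it lies on the way, in per cent of the stretch, is another measure. The path has a single stage.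

What do C8-S6 and C1-O4 measure at the close of the stretch in which the bonds change? 98% of the way along the stretch of the path in which the bonds change, the electronic energy at B3LYP-D3(BJ)/def2-SVP in the gas phase lies 13.0 kcal/mol above the minimum at the reactant end of the path; C8-S6 measures 1.91 Å (bond order 0.66), C1-O4 measures 2.61 Å (0.03). The point at 98% of that stretch is not the path's end: its energy stands 13.4 kcal/mol above the minimum at the product end of the path. The calculation finds a reaction energy of -0.4 kcal/mol at B3LYP-D3(BJ)/def2-SVP in the gas phase, in electronic energy, between the minima at the two ends of the path. The def2-SVP basis is too small for the bonds of oxidised sulfur. With the geometries unchanged, a better level, ωB97M-V/def2-TZVP, gives this step a reaction energy of -12.2 kcal/mol.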